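`[c:7]12[c:2](-[n:10]3[cH:3]cn[c:1]3[CH3:9])[c:6](ccc1n(c([n:4]2)CNc1ccccc1)C)[OH:8]`
`N(=C(/N)c1ccc2[nH]c(nc2c1)-c1cc([cH:17][c:14](-[c:16]2[cH:18]c(cc[c:15]2[OH:11])Cl)[c:12]1O)[C@H](CC(=O)O)C(O)=O)/[H]`

The rings of the first case are an imidazole and a benzimidazole, joined by a single bond from the imidazole nitrogen N10 to C2 on the benzene part of the fused system: `[c:7]12[c:2](-[n:10]3[cH:3]cn[c:1]3[CH3:9])[c:6](ccc1n(c([n:4]2)CNc1ccccc1)C)[OH:8]`, molecule A. Its benzimidazole also carries a methyl group on a ring nitrogen and, on the carbon between the ring nitrogens, a methylene bridge to an amino group bearing a phenyl ring. The rings of the other case are benzene rings joined through C16 and C14: `N(=C(/N)c1ccc2[nH]c(nc2c1)-c1cc([cH:17][c:14](-[c:16]2[cH:18]c(cc[c:15]2[OH:11])Cl)[c:12]1O)[C@H](CC(=O)O)C(O)=O)/[H]`, molecule B. On its phenol ring, chlorine stands opposite the hydroxy group, while the ring of C14 carries a benzimidazole with an amidine group and a side chain with a pair of carboxylic acid groups.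

At the moving part the drawings share a single bond between aromatic ring atoms, with flanking ring atoms on each side. Each shows the passage of two joined aromatic rings through one plane. They differ in the axis itself: a nitrogen and a carbon in molecule A, against a pair of carbons in molecule B. The source of both geometries and energies is a neural network potential named OrbMol v2.

A reader of the drawing looks first at what stands on the flanking atoms, for those atoms meet as the rings pass. Of the four atoms beside the axis of molecule A, C3 bears a hydrogen, C1 bears a methyl group, C7 belongs to a fused ring and C6 bears a hydroxy group. Going through the plane brings C1 of molecule A past C7 and C3 past C6. The twist about N10-C2 of molecule A is about 65° in the form it leaves, 1° at the saddle point and about 70° in the form it reaches. At the transition state the dihedral angle C1-N10-C2-C6 of molecule A comes to -179°. On the edge where C1 of molecule A faces C7, the closest contact at the transition state is H9···N4 at 2.41 Å. On the edge where C3 of molecule A faces C6, the closest contact at the saddle point is H3···O8 at 1.92 Å. The potential imitates ωB97M-V/def2-TZVPD. N10-C2 of molecule A goes from 1.41 Å in the form it leaves to 1.44 Å at the saddle and to 1.41 Å in the form it reaches, and the angle N10-C2-C6 of molecule A stays at 122° throughout. Gas-phase electronic energy is meant, counted from the starting minimum. The turn requires a barrier of 17.7 kcal/mol for molecule A. A single starting conformer stands behind each barrier. The step of molecule A ends 2.0 kcal/mol above its start, which leaves 15.7 kcal/mol for the reverse step of molecule A.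

The biaryl of molecule B presents another set of flanking atoms, with the hydroxy groups on opposite rings. Of the four atoms beside the axis of molecule B, C15 bears a hydroxy group, C18 bears a hydrogen, C12 bears a hydroxy group and C17 bears a hydrogen. At the saddle point C15 of molecule B faces C17 and C18 faces C12. The angle between the two ring planes of molecule B reads 0° at the saddle, against about 55° in the form it leaves and about 55° in the form it reaches. The passage involves a climb of 7.8 kcal/mol to the saddle point for molecule B. The end of molecule B lies at 0.2 kcal/mol against the start, which counts as level. One saddle point was located per molecule, and more may exist. At the saddle point, where C15 of molecule B meets C17, O11···H17 is down to 1.93 Å. Molecule A has the higher barrier, 9.9 kcal/mol above that of molecule B. The skeletons also part ways away from the axis, with a phenyl-bearing arm on the benzimidazole of molecule A and an amidine and acid side chain in molecule B. These are different molecules, so a gap in barrier need not come from the axis alone.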